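The bonds to make and break in `CCC(=O)/[C:2]([CH3:9])=[CH:7]/[C:3](C)=[N:1]/C>>CCC(=O)[C:2](=[CH2:9])/[CH:7]=[C:3](/C)[NH:1]C`: H9-C9 breaks and H9-N1 forms. H9 leaves the methyl carbon C9 and ends up on the imine nitrogen N1. Along the chain C9, C2, C7, C3, N1, the drawn bonds shift as well: C9-C2 rises to a double bond, C7-C3 rises to a double bond, C2-C7 drops to a single bond and C3-N1 drops to a single bond. The chain holds five heavy atoms, with C9 at one end and N1 at the other. N1 keeps its methyl group, C3 keeps its own, and C2 keeps the ethyl ketone group, which carries no label on either side.

The step drawn here, read from left to right, is a [1,5] sigmatropic shift of hydrogen from a methyl group, cis to the imine carbon and facing the lone pair of nitrogen, to the nitrogen of a 1-azadiene, giving a dienamine.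

One saddle point can carry several numbers called the barrier, all correct, and I want them kept apart here. How high does the saddle point stand? From which minimum does the count start? How far does the number move when the level changes on the same geometries? How far does it move when a continuum solvent surrounds the molecule? And where does the step end in energy, compared with where it began?

The setting, unless another is named: electronic energy, ωB97M-V/def2-TZVP//B3LYP-D3(BJ)/def2-SVP, the gas phase, with a barrier measured from the reactant at its lowest located minimum. In that setting, the step faces a barrier that comes to 28.2 kcal/mol in electronic energy above the reactant at its lowest located minimum at ωB97M-V/def2-TZVP//B3LYP-D3(BJ)/def2-SVP in the gas phase.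

Now the starting point of the count. The minimum at the end of the path is a zero of its own, and with it the step has a barrier that comes to 28.1 kcal/mol in electronic energy above the minimum at the reactant end of the path at ωB97M-V/def2-TZVP//B3LYP-D3(BJ)/def2-SVP in the gas phase.

On to the level of theory, with the structures held fixed. One set of structures, the saddle point and the minima on both sides as optimised at B3LYP-D3(BJ)/def2-SVP, gives a barrier in electronic energy above the reactant at its lowest located minimum in the gas phase of 24.8 kcal/mol at B3LYP-D3(BJ)/def2-SVP, 27.1 kcal/mol at M06-2X/6-311+G(d,p), 29.9 kcal/mol at M06-2X/6-31G(d), 23.1 kcal/mol at PBE0-D3(BJ)/def2-SVP and 28.2 kcal/mol at ωB97M-V/def2-TZVP.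

Next, each shift against the level that produced the geometries. In electronic energy in the gas phase, the change from B3LYP-D3(BJ)/def2-SVP to M06-2X/6-311+G(d,p)//B3LYP-D3(BJ)/def2-SVP raises the barrier, counted from the reactant at its lowest located minimum, by 2.3 kcal/mol. Then, in electronic energy in the gas phase, the change from B3LYP-D3(BJ)/def2-SVP to M06-2X/6-31G(d)//B3LYP-D3(BJ)/def2-SVP raises the barrier, counted from the reactant at its lowest located minimum, by 5.1 kcal/mol. And for the third case, in electronic energy in the gas phase, the change from B3LYP-D3(BJ)/def2-SVP to PBE0-D3(BJ)/def2-SVP//B3LYP-D3(BJ)/def2-SVP lowers the barrier, counted from the reactant at its lowest located minimum, by 1.7 kcal/mol.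

Last of the settings, the surrounding continuum, with two models for each of two solvents. Going from the gas phase to a conductor-like polarizable continuum model of acetonitrile at B3LYP-D3(BJ)/def2-SVP, in electronic energy, moves the barrier, counted from the reactant at its lowest located minimum, by 0.4 kcal/mol: the two values count as about the same, and going from the gas phase to the SMD (solvation model based on density) continuum model of acetonitrile at B3LYP-D3(BJ)/def2-SVP, in electronic energy, moves the barrier, counted from the reactant at its lowest located minimum, by 0.4 kcal/mol: the two values count as about the same. For the other solvent, going from the gas phase to a conductor-like polarizable continuum model of toluene at B3LYP-D3(BJ)/def2-SVP, in electronic energy, moves the barrier, counted from the reactant at its lowest located minimum, by 0.2 kcal/mol: the two values count as about the same, and going from the gas phase to the SMD (solvation model based on density) continuum model of toluene at B3LYP-D3(BJ)/def2-SVP, in electronic energy, moves the barrier, counted from the reactant at its lowest located minimum, by 0.3 kcal/mol: the two values count as about the same.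

That leaves the far end of the path, the dienamine `C=C(/C=C(/C)NC)C(=O)CC`. The step shows a reaction energy of 2.8 kcal/mol in electronic energy between the minima at the two ends of the path at ωB97M-V/def2-TZVP//B3LYP-D3(BJ)/def2-SVP in the gas phase. It also shows a reaction energy of 2.2 kcal/mol in electronic energy between the minima at the two ends of the path at B3LYP-D3(BJ)/def2-SVP in the gas phase.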